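Which bonds have to change in `FC(F)(F)[C@@H:6]([F:9])[CH2:7][SiH3:5]>>[F:9][SiH3:5].FC(F)(F)[CH:6]=[CH2:7]`? Si5-F9 has to form, and Si5-C7 and C6-F9 have to break. At the start, Si5 is bound to C7 and three hydrogens, and C6 carries F9, one hydrogen, C7 and the trifluoromethyl group. At the end, the silicon holds F9 and its three hydrogens in `F[SiH3]`. The two carbons stay behind in `[CH2:7]=[CH:6]C(F)(F)F`, where C7-C6 is drawn as a double bond.

The step drawn here, read from left to right, is a four-centre beta-elimination of a 2-substituted ethylsilane.

How high is the saddle point between these two ends, and how far does that figure shift from one kind of energy to the next? One saddle point can carry several numbers, each of them correct, and each needs its name. What follows is electronic energy at ωB97M-V/def2-TZVP on geometries from B3LYP-D3(BJ)/def2-SVP in the gas phase wherever nothing else is named, with each barrier counted from the reactant at its lowest located minimum. On that footing, the saddle point of this step lies at a barrier of 37.6 kcal/mol in electronic energy above the reactant at its lowest located minimum at ωB97M-V/def2-TZVP//B3LYP-D3(BJ)/def2-SVP in the gas phase.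

What happens once the vibrations enter through their zero-point energy? The calculation places the step at a barrier of 36.1 kcal/mol in electronic energy with zero-point energy above the reactant at its lowest located minimum at ωB97M-V/def2-TZVP//B3LYP-D3(BJ)/def2-SVP in the gas phase.

And the enthalpy? Here the step shows a barrier of 36.0 kcal/mol in enthalpy above the reactant at its lowest located minimum at ωB97M-V/def2-TZVP//B3LYP-D3(BJ)/def2-SVP in the gas phase.

Where does the free energy stand? With every vibration treated as harmonic, the step has a barrier of 36.6 kcal/mol in free energy (harmonic, 1 atm) above the reactant at its lowest located minimum at ωB97M-V/def2-TZVP//B3LYP-D3(BJ)/def2-SVP in the gas phase.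

What changes with the treatment of the soft vibrations? The treatment after Grimme gives each vibration an entropy between that of a harmonic oscillator and that of a free rotor, closer to the rotor the softer the vibration, and it leaves zero-point energy and enthalpy harmonic. With it, the step has a barrier of 36.5 kcal/mol in free energy (low modes after Grimme, 1 atm) above the reactant at its lowest located minimum at ωB97M-V/def2-TZVP//B3LYP-D3(BJ)/def2-SVP in the gas phase.

What remains is the standard state. The harmonic treatment then yields a barrier of 36.6 kcal/mol in free energy (harmonic, 1 M) above the reactant at its lowest located minimum at ωB97M-V/def2-TZVP//B3LYP-D3(BJ)/def2-SVP in the gas phase. The treatment after Grimme yields a barrier of 36.5 kcal/mol in free energy (low modes after Grimme, 1 M) above the reactant at its lowest located minimum at ωB97M-V/def2-TZVP//B3LYP-D3(BJ)/def2-SVP in the gas phase.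

Where does the step lead, once the saddle point is passed?

The step ends with a -15.0 kcal/mol reaction energy in electronic energy between the minima at the two ends of the path at ωB97M-V/def2-TZVP//B3LYP-D3(BJ)/def2-SVP in the gas phase.

The same step shows a -10.8 kcal/mol reaction energy in electronic energy between the minima at the two ends of the path at B3LYP-D3(BJ)/def2-SVP in the gas phase.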